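`c1ccc(O[C:2](/[CH:9]=[CH:6]\[CH:3]=[CH2:4])=[CH2:7])cc1`

Student: How far does the barrier of this ring closure differ from one level of theory to another?

Begin with the bonds. Only one bond has to be made, C4-C7, and it joins the two methylene ends of the open chain in `c1ccc(O[C:2](/[CH:9]=[CH:6]\[CH:3]=[CH2:4])=[CH2:7])cc1`. No bond is broken outright. Three double bonds of the chain give way instead: C4-C3 drops to a single bond, C6-C9 drops to a single bond, and C2-C7 drops to a single bond. Between them, C3-C6 rises to a double bond and C9-C2 rises to a double bond. The phenoxy group stays on C2 throughout and takes no part in the bond changes. The product `c1ccc(O[C:2]2=[CH:9][CH:6]=[CH:3][CH2:4][CH2:7]2)cc1` holds a new six-membered carbon ring with two double bonds, and C4 and C7 are now neighbouring saturated carbons in it.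

Now to your question. The saddle point and the minima on both sides were optimised once only, and every other level is a single point on those structures. What does each of the other levels make of the climb? What does each make of the energy of the whole step? Before any number, the convention: the level is B3LYP-D3(BJ)/def2-SVP in the gas phase and the energies are given in electronic energy, unless something else is named; a barrier is counted from the reactant at its lowest located minimum.

For the climb from the open chain to the saddle point, keeping the structures of the saddle point and of the minima on both sides as B3LYP-D3(BJ)/def2-SVP gave them, the barrier in electronic energy above the reactant at its lowest located minimum in the gas phase is 26.9 kcal/mol at B3LYP-D3(BJ)/def2-SVP, 27.7 kcal/mol at B3LYP-D3(BJ)/def2-TZVP, 28.2 kcal/mol at M06-2X/6-31G(d) and 29.4 kcal/mol at ωB97X-D/def2-TZVP.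

The reaction energies come next. The geometry's own level gives a -19.0 kcal/mol reaction energy in electronic energy between the separate, relaxed molecules of the two sides at B3LYP-D3(BJ)/def2-SVP in the gas phase. With the second basis set, the closure comes out as a -16.0 kcal/mol reaction energy in electronic energy between the separate, relaxed molecules of the two sides at B3LYP-D3(BJ)/def2-TZVP//B3LYP-D3(BJ)/def2-SVP in the gas phase. The third level in the row yields a -22.9 kcal/mol reaction energy in electronic energy between the separate, relaxed molecules of the two sides at M06-2X/6-31G(d)//B3LYP-D3(BJ)/def2-SVP in the gas phase. The fourth has a -21.6 kcal/mol reaction energy in electronic energy between the separate, relaxed molecules of the two sides at ωB97X-D/def2-TZVP//B3LYP-D3(BJ)/def2-SVP in the gas phase.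

That leaves the shifts of the barrier against the level of the geometry, in the same order. To start, set against B3LYP-D3(BJ)/def2-SVP, B3LYP-D3(BJ)/def2-TZVP//B3LYP-D3(BJ)/def2-SVP moves the barrier, counted from the reactant at its lowest located minimum, by 0.8 kcal/mol, which counts as about the same, both in electronic energy in the gas phase. Then, set against B3LYP-D3(BJ)/def2-SVP, M06-2X/6-31G(d)//B3LYP-D3(BJ)/def2-SVP raises the barrier, counted from the reactant at its lowest located minimum, by 1.3 kcal/mol, both in electronic energy in the gas phase. And to close the row, set against B3LYP-D3(BJ)/def2-SVP, ωB97X-D/def2-TZVP//B3LYP-D3(BJ)/def2-SVP raises the barrier, counted from the reactant at its lowest located minimum, by 2.5 kcal/mol, both in electronic energy in the gas phase.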